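Read the reactant `C/[CH:9]=[CH:1]/[C:8](N)(N)[OH:3]` as drawn. C8 is a saturated carbon that carries two amino groups and the hydroxyl oxygen O3. Next to it stands C1, which is double-bonded to C9, and C9 bears a methyl group. In the product `C[C@H:9]([OH:3])[CH:1]=[C:8](N)N` the hydroxyl group sits on C9, and the two amino groups stand on a carbon of a double bond. With labels the step is `C/[CH:9]=[CH:1]/[C:8](N)(N)[OH:3]>>C[C@H:9]([OH:3])[CH:1]=[C:8](N)N`.

Which bonds have to change? C8-O3 breaks. C9-O3 forms. C1-C9 drops to a single bond, and C8-C1 rises to a double bond. No bond to hydrogen is touched. The reacting atoms C8, C1, C9 and O3 make a ring of four atoms at the saddle point.

What would one expect from these structures alone? The forecaster reasoned that the two nitrogen lone pairs on C8 make this carbon very willing to let an anionic oxygen go. It pictured the positive character as spread over both nitrogens and on into the neighbouring double bond. The transition state was expected to look like a diaminoallyl cation in close contact with a hydroxide. The forecaster thought that the methyl group on C9 would help the oxygen to attach there, and it judged this help to count for less than the push from the amino groups. The oxygen should therefore be only weakly attached to C9 at the crest, so the breaking bond was expected to be more advanced than the forming one. The forecaster expected the stretched C8-O3 contact to be the shorter of the two distances. On the height of the climb, the forecaster argued that the amino groups would bring it well below the cost of an unassisted shift of this kind, though it thought that separating charge without a surrounding medium would still cost a fair amount.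

Now the geometry at the saddle point, where C9-O3 at the transition state, 2.35 Å, is shorter than C8-O3, 2.51 Å. On the forming bond: the blind forecast of 2.30 Å for C9-O3 at the transition state was 0.05 Å too short, which counts as a hit. On the breaking bond: the forecast of 2.05 Å for C8-O3 was 0.46 Å too short.

Distances alone do not tell how much bonding is left. A word on terms: by bond order is meant the Wiberg bond order in the IAO basis, by charge the IAO charge, at B3LYP-D3(BJ)/def2-SVP on the data set's geometries. The calculation gives a bond order of 0.27 for C9-O3 at the transition state and a bond order of 0.16 for C8-O3. On how far each has come: C9-O3 stands at 28% of its change in bond order, and C8-O3 stands at 84% of its change in bond order. On the two changing bonds: the blind forecast that C8-O3 would be further along than C9-O3 at the transition state holds: C8-O3 is further along than C9-O3 at the transition state. The carbon chain shows a bond order of 1.59 for C1-C9 at the transition state and a bond order of 1.21 for C8-C1. Where does the charge sit? The calculation finds a charge of -0.91 e on O3, beside a charge of 0.36 e on C8 and a charge of 0.01 e on C9. As to where the saddle point stands between the two sides, on average the two forming and breaking bonds stand at 56% of their change in bond order, and the transition state is central.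

How high is the climb? On the convention: unless something else is named, an energy here is an electronic energy at B3LYP-D3/TZVP in the gas phase, and a barrier is counted from the reactant as the data set optimised it on its own. Bond orders and charges are ours, at B3LYP-D3(BJ)/def2-SVP on the geometries of the RGD1 data set; the energies are that set's own, at B3LYP-D3/TZVP; the set assigned the saddle point to this reaction with a trained classifier, and it reports no path followed from it at a DFT level. The calculation gives a barrier in electronic energy at B3LYP-D3/TZVP in the gas phase (above the reactant as the data set optimised it on its own) that comes to 45.6 kcal/mol. On that number: the blind forecast of 31.0 kcal/mol for the barrier in electronic energy at B3LYP-D3/TZVP in the gas phase (above the reactant as the data set optimised it on its own) was 14.6 kcal/mol too low. How do the two sides compare? The calculation gives a reaction energy in electronic energy at B3LYP-D3/TZVP in the gas phase (between the molecules of the two sides, each as the data set optimised it on its own) that comes to 0.7 kcal/mol. For the way back it gives a reverse barrier in electronic energy at B3LYP-D3/TZVP in the gas phase (above the product as the data set optimised it on its own) that comes to 44.9 kcal/mol.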